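`COC(OC)[C:5]1=[CH:7][CH2:2][CH2:3]1>>COC(OC)[C:5]([CH:7]=[CH2:2])=[CH2:3]`

`N#Cc1cccc([C:5]2=[CH:7][CH2:2][CH2:3]2)c1>>N#Cc1cccc([C:5]([CH:7]=[CH2:2])=[CH2:3])c1`

One class holds both reactions shown: taken from left to right as drawn, either one is an electrocyclic ring opening of a cyclobutene.

The single change between the two structures is the group on C5: a carbon bearing one hydrogen and two methoxy groups in the dimethoxymethyl member, a benzene ring with a cyano group meta to the bond to C5 in the 3-cyanophenyl member. On the left-hand side of each reaction stands a cyclobutene whose four ring carbons are C5, C7, C2 and C3, with a double bond between C7 and C5; C2 and C3 are methylene carbons, and C7 carries one hydrogen. On the right-hand side stands an open-chain diene, with C2 and C3 as its two terminal methylene carbons. The C2-C3 bond breaks, and the ring is gone with it. C2-C7 rises to a double bond, C5-C3 rises to a double bond, and C7-C5 drops to a single bond. On both sides the changed group is bonded directly to C5, an atom whose bonds change, and it stands next to C3 and C7. The two methoxy oxygens of the dimethoxymethyl member and the cyano group of the 3-cyanophenyl member lie further off.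

The four reaction energies are computed at B3LYP-D3(BJ)/def2-SVP for the gas phase; a reaction energy is, for both members, the difference between the reactant and the product, each at its lowest located minimum, left-hand side subtracted from right-hand side; reactants and products keep the structures optimised at B3LYP-D3(BJ)/def2-SVP, where their harmonic frequencies are computed as well; which member has the lower, that is the more negative, reaction energy is said only for differences above 1.0 kcal/mol; in the free energies the temperature is 298.15 K and each molecule is an ideal gas at 1 atm.

In electronic energy the dimethoxymethyl member shows a reaction energy of -8.3 kcal/mol, the 3-cyanophenyl member one of -5.9 kcal/mol; the difference comes to 2.4 kcal/mol, and the lower value belongs to the dimethoxymethyl member.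

In free energy the reaction energy of the dimethoxymethyl member is -9.5 kcal/mol and that of the 3-cyanophenyl member -6.9 kcal/mol: the dimethoxymethyl member is lower in reaction energy by 2.6 kcal/mol.

The difference, the 3-cyanophenyl member's reaction energy less the dimethoxymethyl member's, is itself a reaction energy: that of a formal exchange, the 3-cyanophenyl member's reaction run forwards and the dimethoxymethyl member's run backwards.

The dimethoxymethyl member's reaction energy shifts by -1.2 kcal/mol between electronic energy and free energy; the 3-cyanophenyl member's shifts by -1.0 kcal/mol; the difference was +2.4 kcal/mol and becomes +2.6 kcal/mol: a change of 0.2 kcal/mol.

From 120 reactions of this class 177 pairs were formed and counted: this change of the kind of energy shifts a reaction energy by 1.2 kcal/mol and the difference within a pair by 0.4 kcal/mol, median sizes; in eight pairs out of ten the difference changes by at most 0.7 kcal/mol; a lower member can be named in electronic energy in 114 pairs: in free energy the same member is lower in 108, the other in none, and the call is too close in 6; this pair was itself counted.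

In the case of one more pair from this class, take the difference as it stands in electronic energy and use that value in free energy: eight pairs out of ten stay within 0.7 kcal/mol; of the 114 ranked pairs the ranking survives in 108; single reaction energies are shifted at least twice as much, 1.2 kcal/mol against 0.4 kcal/mol in the median; the counts compare one setting with the other and give no verdict on the harmonic treatment.

For this pair the rule is off by 0.2 kcal/mol, a miss within the 0.7 kcal/mol that covers eight pairs in ten; the dimethoxymethyl member stays the lower member, in electronic energy and in free energy.

How often such an estimate holds was counted on some computed cases of the class; for further cases it may hold less often.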